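On the drawing `N[C:9](O)=[O:8].C=[CH:6][O:3]C>>C=[CH:6][O:8][C:9](N)(O)[O:3]C` the bonds to be made are O3-C9 and C6-O8, and the bond to be broken is C6-O3. Two carbon-oxygen bonds form, a carbon-oxygen bond breaks and a carbon-oxygen double bond becomes a single bond: this step and the other members of its class, steps that start from two molecules, taken from a public data set and computed anew, share this pattern of bonds. In the steps of one class the same bonds change and the same ones share an atom; the members have at most 10 non-hydrogen atoms.

The first molecule, `N[C:9](=[O:8])O`, is carbamic acid. Its central carbon, C9, carries an amino group, a hydroxyl group and the doubly bonded oxygen O8. The second molecule, `C=[CH:6][O:3]C`, is methyl vinyl ether. O3 is its ether oxygen, joined to a methyl group and to C6; C6 carries one hydrogen and is double-bonded to a methylene end. Neither molecule has a formal charge or a ring as drawn. C9-O8 drops to a single bond. At the transition state O3, C9, O8 and C6 form a ring of four atoms. In the product, `C=[CH:6][O:8][C:9](N)(O)[O:3]C`, O8 joins C9 to the vinyl carbon C6, and C9 carries the methoxy oxygen O3 beside O8, the amino group and the hydroxyl group. C6 now has O8 in the place that O3 held in the ether. O3 now links the methyl group to C9.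

Geometries from B3LYP-D3(BJ)/def2-SVP; on them electronic energies in the gas phase, barriers from the separated molecules. This step's barrier is 79.9 kcal/mol at B3LYP/def2-SVP and 75.4 kcal/mol at B3LYP-D3(BJ)/def2-SVP: it moves by -4.5 kcal/mol. Of its class 102 steps are computed alike: for them that move has a median of -4.5 kcal/mol, and eight of ten lie between -6.0 kcal/mol and -3.7 kcal/mol: this step lies inside that span. To estimate the barrier at B3LYP-D3(BJ)/def2-SVP of a next step computed alike, take its barrier at B3LYP/def2-SVP, add the median of the class and keep 1.5 kcal/mol as allowance; eight of ten or more of the counted steps lay inside. With nothing added this step's barriers at B3LYP/def2-SVP and at B3LYP-D3(BJ)/def2-SVP lie 4.5 kcal/mol apart; adding the median gives 75.4 kcal/mol and leaves 0.0 kcal/mol: within the allowance. This step belongs to the 102 steps counted.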